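`COC(=O)[C:6]1=[CH:7]C[CH:4]=[CH:3]1.FC(F)(F)[CH:2]=[O:5]>>COC(=O)[C:6]1=[CH:3][C@@H:4]2C[C@H:7]1[C@@H:2](C(F)(F)F)[O:5]2`

`COC(=O)[C:6]1=[CH:7]C[CH:4]=[CH:3]1.C[CH:2]=[O:5]>>COC(=O)[C:6]1=[CH:3][C@H:4]2C[C@@H:7]1[C@H:2](C)[O:5]2`

As drawn, from left to right, either reaction is a hetero-Diels-Alder reaction of a diene with a heterodienophile.

What stays the same in the trifluoromethyl member and the methyl member is the diene, a cyclopentadiene ring with a methyl ester on C6. The ring runs from C6 through C7, a methylene carbon, C4 and C3 back to C6. Its double bonds lie between C6 and C7 and between C3 and C4, so the diene unit runs from C7 through C6 and C3 to C4, and the methylene carbon links the two ends of that unit. The trifluoromethyl member pairs this diene with trifluoroacetaldehyde, the methyl member with acetaldehyde. In each, the aldehyde carbon is C2 and the aldehyde oxygen is O5.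

Two bonds form in both members: C7-C2 forms between a diene end and the aldehyde carbon, and C4-O5 forms between the other diene end and the aldehyde oxygen. No bond breaks. C2-O5 drops to a single bond, C7-C6 drops to a single bond, C3-C4 drops to a single bond, and C6-C3 rises to a double bond.

The one group that differs stands directly on C2, an atom that gains a bond: trifluoromethyl in the trifluoromethyl member, methyl in the methyl member. Each product is a bridged bicycle with C4 and C7 as bridgeheads, joined by the methylene carbon, by C3 and C6, and by O5 and C2. Its six-membered ring of C7, C6, C3, C4, O5 and C2 contains the oxygen, and the ester remains on C6.

No lower barrier is named where the two lie within 1.0 kcal/mol; the barriers are given at B3LYP-D3(BJ)/def2-SVP, in the gas phase, all of them; each structure is optimised at B3LYP-D3(BJ)/def2-SVP, and the harmonic frequencies are computed on it at the same level; the zero of both barriers is the separated molecules; to get the zero-point-corrected energy, the harmonic vibrations' zero-point energy is added to the electronic energy.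

In electronic energy one finds a barrier of 8.8 kcal/mol for the trifluoromethyl member and of 19.4 kcal/mol for the methyl member: the two lie 10.6 kcal/mol apart, and the trifluoromethyl member has the lower barrier.

For the trifluoromethyl member the barrier in the zero-point-corrected energy is 10.9 kcal/mol, for the methyl member it is 21.9 kcal/mol; the gap is 11.0 kcal/mol, and the lower barrier is the trifluoromethyl member's.

The trifluoromethyl member's barrier moves by +2.1 kcal/mol from electronic energy to the zero-point-corrected energy, the methyl member's by +2.5 kcal/mol; taken as the methyl member's barrier less the trifluoromethyl member's, the gap is +10.6 kcal/mol in electronic energy and +11.0 kcal/mol in the zero-point-corrected energy, a move of 0.4 kcal/mol.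

Over 509 counted pairs, made of 516 reactions of this class, the same change of the kind of energy moves a barrier by 2.1 kcal/mol in the median and a pair's gap by 0.2 kcal/mol, sizes without sign; eight of ten gaps move by 0.4 kcal/mol or less; the order that is called in electronic energy, in 357 pairs, stands in the zero-point-corrected energy in 344, is turned round in none and is too close to call in 13; this pair is one of those counted.

If a further pair of this class is in question, what the gap is in electronic energy serves as the estimate in the zero-point-corrected energy, and eight of ten stay within 0.4 kcal/mol of that; a single barrier is another matter: its median move, 2.1 kcal/mol, is at least twice the gap's, 0.2 kcal/mol; the 0.4 kcal/mol comes from the spread of the gaps' moves and says nothing of the error of the harmonic treatment.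

Worked on this pair: a move of 0.4 kcal/mol, within the allowance of 0.4 kcal/mol; the trifluoromethyl member has the lower barrier in electronic energy and in the zero-point-corrected energy alike: the order holds.

How often such an estimate holds was counted on some computed cases of the class; for further cases it may hold less often.

Each member's transition state is the exo one; the endo paths are not compared here.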